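`C=CC[N+:8](=[CH2:1])[O-:6].C1C[CH:3]=[CH:7]O1>>C=CC[N:8]1[CH2:1][C@H:7]2OCC[C@H:3]2[O:6]1`

`COC(=O)C[N+:8](=[CH2:1])[O-:6].C1C[CH:3]=[CH:7]O1>>COC(=O)C[N:8]1[CH2:1][C@@H:7]2OCC[C@@H:3]2[O:6]1`

The two reactions drawn here belong to one class: read from left to right, each is a 1,3-dipolar cycloaddition of a nitrone to an alkene.

The allyl member and the (methoxycarbonyl)methyl member share their alkene and the working part of their nitrone. The alkene is a five-membered ring holding one oxygen atom, with a double bond between C3 and C7; C7 is the ring carbon bonded to that oxygen. The nitrone carries a methylene end, C1, double-bonded to the positively charged N8, and N8 also holds the negatively charged O6. In both reactions two bonds form: C1-C7, from the methylene end to the alkene, and O6-C3, from the nitrone oxygen to the second alkene carbon. C1-N8 drops to a single bond, C7-C3 drops to a single bond, and no link between atoms is lost. The one group that is changed sits on N8: an allyl group in the allyl member, and an ester group on a methylene carbon in the (methoxycarbonyl)methyl member. N8 gains no bond and loses none; its neighbours C1 and O6 each gain one. Each product has a new five-membered ring of N8, C1, C7, C3 and O6, fused to the oxygen ring of the alkene through C7 and C3, and the changed group stays on N8.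

The energies at both levels rest on the geometries optimised at B3LYP-D3(BJ)/def2-SVP; gaps of 1.0 kcal/mol or less are left uncalled; all barriers here are electronic energies in the gas phase; for either member a barrier is the height above the separated molecules.

The barriers at B3LYP-D3(BJ)/def2-SVP are 8.2 kcal/mol for the allyl member and 5.9 kcal/mol for the (methoxycarbonyl)methyl member, a gap of 2.3 kcal/mol with the (methoxycarbonyl)methyl member as the lower.

At B3LYP-D3(BJ)/def2-TZVP the barrier is 13.2 kcal/mol for the allyl member and 11.5 kcal/mol for the (methoxycarbonyl)methyl member: the two lie 1.7 kcal/mol apart, and the (methoxycarbonyl)methyl member has the lower barrier.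

Going from B3LYP-D3(BJ)/def2-SVP to B3LYP-D3(BJ)/def2-TZVP, the barrier of the allyl member moves by +5.0 kcal/mol, that of the (methoxycarbonyl)methyl member by +5.6 kcal/mol; taken as the (methoxycarbonyl)methyl member's barrier less the allyl member's, the gap is -2.3 kcal/mol at B3LYP-D3(BJ)/def2-SVP and -1.7 kcal/mol at B3LYP-D3(BJ)/def2-TZVP, a move of 0.6 kcal/mol.

With 348 pairs of 443 reactions of this class counted, the median size of a barrier's move is 5.6 kcal/mol, that of a gap's move 0.5 kcal/mol; 1.0 kcal/mol or less is the move of eight gaps in ten; the order that is called at B3LYP-D3(BJ)/def2-SVP, in 252 pairs, stands at B3LYP-D3(BJ)/def2-TZVP in 223, is turned round in 2 and is too close to call in 27; the class's count takes in this pair too.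

When a further pair of the class is taken up, what the gap is at B3LYP-D3(BJ)/def2-SVP serves as the estimate at B3LYP-D3(BJ)/def2-TZVP, and eight of ten stay within 1.0 kcal/mol of that; the barriers themselves move at least twice as far: 5.6 kcal/mol in the median against 0.5 kcal/mol; the 1.0 kcal/mol comes from the spread of the gaps' moves and says nothing of the error of either level.

The gap of this pair moves by 0.6 kcal/mol, which lies within the 1.0 kcal/mol that covers eight cases of ten; the pair's order holds: the (methoxycarbonyl)methyl member has the lower barrier at B3LYP-D3(BJ)/def2-SVP and at B3LYP-D3(BJ)/def2-TZVP.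

How often such an estimate holds was counted on some computed cases of the class; for further cases it may hold less often.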